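Which bonds change when this open chain closes into a ring, and what sits at the two atoms that join?

Start with the drawing, where the groups on and beside the reacting atoms can be read straight off: `O=[C:6]=[CH:1]/[CH:3]=[C:8](/C1OCCO1)[CH:2]=[CH2:4]>>O=[C:6]1[CH2:4][CH:2]=[C:8](C2OCCO2)[CH:3]=[CH:1]1`. As drawn, from left to right, this step is a six-electron ring closure of a dienylketene to a cyclohexa-2,4-dienone. On the left stands an open chain running C6, C1, C3, C8, C2, C4, with a ketene at one end. C6 is the ketene carbon: it bears the oxygen, carries no hydrogen, and is double-bonded to C1, which holds one hydrogen. At the other end, C4 is a methylene end, double-bonded to C2. C2 holds one hydrogen and is attached to C8. C8 carries no hydrogen; the dioxolane ring is attached to it through the ring carbon between the two oxygens. On the right stands a ring of six carbons with a ketone in it and two carbon-carbon double bonds. The new bond is C6-C4, a single bond that joins the ketene carbon to the methylene end and closes that ring. No bond breaks as drawn. C6-C1 drops to a single bond, C3-C8 drops to a single bond, and C2-C4 drops to a single bond. C1-C3 rises to a double bond, and C8-C2 rises to a double bond.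

Electronic energies in the gas phase are used throughout; a reaction energy is the difference between the reactant and the product, each at its lowest located minimum; the geometries come from B3LYP-D3(BJ)/def2-SVP and stay the same at both levels. At M06-2X/def2-TZVP this step's reaction energy is -24.5 kcal/mol; at ωB97M-V/def2-TZVP it is -27.0 kcal/mol: a shift of -2.5 kcal/mol. In this class, with 127 steps counted, the same change of level shifts the reaction energy by -2.3 kcal/mol in the median, by -3.1 kcal/mol to -1.8 kcal/mol in eight of ten; among those counted, this step lies inside that span. With a further step of this class in hand, take 2.3 kcal/mol off the value at M06-2X/def2-TZVP, and the result estimates its reaction energy at ωB97M-V/def2-TZVP, give or take 0.8 kcal/mol, that span's farthest reach from its median; the margin tells how well the one level can stand in for the other in this class, not how accurate either is. Applied to this step, the rule turns -24.5 kcal/mol into -26.8 kcal/mol (less 2.3 kcal/mol); the calculation at ωB97M-V/def2-TZVP has -27.0 kcal/mol; 0.2 kcal/mol apart, inside the margin.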